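What could the forecaster see, and what stayed hidden from it? The structures lay open, along with the bonds that change, while every energy and every distance of the calculation stayed hidden. The step as drawn is `CC(=O)OC[C:4](=[CH2:3])[CH2:6][O:8][C:7](C(F)(F)F)=[NH:2]>>CC(=O)OC[C:4]([CH2:3][NH:2][C:7](C(F)(F)F)=[O:8])=[CH2:6]`. The step drawn here, read from left to right, is a [3,3]-sigmatropic rearrangement of an allylic imidate to an amide (the Overman type).

What can be read off the drawing? On the left, N2 is doubly bonded to C7, and C7 also carries the trifluoromethyl group and O8. O8 is joined to C6, C6 is joined to C4, and C4 is doubly bonded to the methylene end C3. C4 also bears the arm with the acetate ester. Going to the right, N2-C3 forms and O8-C6 breaks. C7-O8 rises to a double bond and N2-C7 drops to a single bond, while C6-C4 gains double-bond character and C4-C3 drops to a single bond.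

From this alone, what might be said of the transition state? The forecaster reasoned that turning the imidate into the amide would make the step strongly exothermic. It reasoned that the transition state should then lie on the early side. The forecaster argued that the trifluoromethyl group should make N2 a weaker nucleophile toward C3, and that this should push the barrier up. The forecaster thought that the polarised oxygen-carbon bond would ease the breaking. The forecaster assumed that a neutral shift of this kind would need heating, and it inferred its barrier from that. It expected O8-C6 to be stretched and partly intact, and it expected N2-C3 to be the longer of the two.

Each of those claims needs a number of its own, and an energy needs a convention. Unless something else is named, barriers are counted from the reactant at its lowest located minimum and given in electronic energy, in the gas phase, at ωB97M-V/def2-TZVP//B3LYP-D3(BJ)/def2-SVP.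

Start with the two ends of the step. The calculation arrives at a reaction energy that comes to -16.2 kcal/mol between the reactant and the product, each at its lowest located minimum, in electronic energy at ωB97M-V/def2-TZVP//B3LYP-D3(BJ)/def2-SVP in the gas phase.

Next, what lies between those ends? The saddle point has a single imaginary frequency of 420i cm-1. The step has to pass a 37.9 kcal/mol barrier above the reactant at its lowest located minimum, in electronic energy at ωB97M-V/def2-TZVP//B3LYP-D3(BJ)/def2-SVP in the gas phase. The blind forecast of 28.0 kcal/mol for the barrier in electronic energy above the reactant at its lowest located minimum at ωB97M-V/def2-TZVP//B3LYP-D3(BJ)/def2-SVP in the gas phase came out 9.9 kcal/mol too low.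

What shape does the saddle point take? At the transition state the reacting atoms form a ring of six atoms, arranged as a chair.

Where do the atoms of the breaking bond stand? The calculation has O8-C6 measuring 1.44 Å at the reactant end of the path and O8-C6 measuring 1.98 Å at the transition state. The forecast of 2.00 Å for O8-C6 came out 0.02 Å too long, which counts as a hit.

The forming bond needs the same check. For this bond the path offers N2-C3 measuring 1.45 Å at the product end of the path and N2-C3 measuring 2.21 Å at the transition state. The forecast of 2.25 Å for N2-C3 came out 0.04 Å too long, which counts as a hit.

Distances leave one question open: how far has each bond come? Answering it needs a definition. Bond orders are Wiberg bond orders in the IAO basis and charges are IAO charges, at B3LYP-D3(BJ)/def2-SVP.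

Begin with the bonds that form and break: the saddle point has an O8-C6 bond order of 0.37 at the transition state and an N2-C3 bond order of 0.30. Around C7 the same structure shows a C7-O8 bond order of 1.38 and an N2-C7 bond order of 1.55. Around C4 it shows a C6-C4 bond order of 1.39 and a C4-C3 bond order of 1.49.

Does anything stop on the way? The path has a single stage.

What does the motion across the saddle point involve? Of the stretching of the two forming and breaking bonds in the imaginary mode, N2-C3 makes up 50%.

And which of the two bonds moves sooner in the change of bond order? Along the path N2-C3 lags behind O8-C6.

That leaves the position of the saddle point along the whole step. O8-C6 stands at 59% of its change in bond order at the transition state, and N2-C3 stands at 31% of its change in bond order. On average the two forming and breaking bonds stand at 45% of their change in bond order. The blind forecast that the transition state would be early does not hold: the transition state is central.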